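Question: in the step `N#C[C:1]1=[CH:4]CC[CH:5]=[CH:7]1.N#C[CH:8]=[CH2:9]>>N#C[C:1]1=[CH:7][C@H:5]2CC[C@@H:4]1[C@H:8](C#N)[CH2:9]2`, which bonds change, and what barrier does the calculation give for it?

Read off the drawing, the six-membered ring of `N#C[C:1]1=[CH:4]CC[CH:5]=[CH:7]1` has C4-C1 and C7-C5 drawn double, and these two double bonds are joined through C1-C7. A cyano group sits on the inner carbon C1. The diene ends C4 and C5 each bear one hydrogen and are linked through two methylene groups. In `[CH2:9]=[CH:8]C#N`, C8 bears a cyano group and one hydrogen, and C9 is a methylene end.

The step drawn here, read from left to right, is a Diels-Alder reaction.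

Two bonds form: C4-C8 and C5-C9. C4-C1, C7-C5 and C8-C9 each drop to a single bond, and C1-C7 rises to a double bond. At the saddle point the reacting atoms C4, C1, C7, C5, C9 and C8 form a ring of six atoms, and the shape is exo, with the cyano group on C8 as reference. In the product `N#C[C:1]1=[CH:7][C@H:5]2CC[C@@H:4]1[C@H:8](C#N)[CH2:9]2`, C4 and C5 are bridgeheads, each bonded to one hydrogen and three carbons, and they are linked by three bridges of two carbons each: C1-C7, C8-C9 and the two methylene groups.

Both barriers count from the separated molecules, at B3LYP-D3(BJ)/def2-SVP in the gas phase, with geometries and harmonic frequencies of that level; in this class two molecules meet at the saddle point. The zero-point energy is the vibrational energy left at absolute zero; the saddle point's share less the starting point's is added to the electronic barrier. A correction of +2.1 kcal/mol leads from this step's barrier of 11.9 kcal/mol in electronic energy to 14.0 kcal/mol with zero-point energy. In the 3,922 steps counted for this class the median correction is +1.7 kcal/mol, four in five from +1.3 kcal/mol to +2.1 kcal/mol; this step's correction lies at the upper end of that range. Adding 1.7 kcal/mol to the electronic barrier of each of these steps gave the one with zero-point energy to within 0.4 kcal/mol in at least four cases in five: the margin to keep. Tried on this step: 11.9 kcal/mol and 1.7 kcal/mol add up to 13.6 kcal/mol; the calculation gives 14.0 kcal/mol: 0.4 kcal/mol off, inside the margin.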